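In the reaction `CC(C)(C)[S@@:2](=[O:4])[S:6][CH2:7]C1CC1>>CC(C)(C)[S:2][OH:4].C1CC1[CH:7]=[S:6]`, a tert-butyl group sits on S2 and a cyclopropyl group on C7. The step drawn here, read from left to right, is a syn elimination of a thiosulfinate over five centres, giving a thiocarbonyl compound and a sulfenic acid. In the thiosulfinate `CC(C)(C)[S@@:2](=[O:4])[S:6][CH2:7]C1CC1`, S2 is a stereocentre that carries O4 through a double bond and S6 through a single bond. S6 has two neighbours, S2 and C7. C7 is a methylene carbon, and one of its two hydrogens is H7, the hydrogen that reacts. H7 passes from C7 to O4: the H7-C7 bond breaks and the H7-O4 bond forms. The S6-S2 bond breaks in the same step. S2-O4 drops to a single bond, and C7-S6 rises to a double bond. At the saddle point S2, O4, H7, C7 and S6 form a ring of five atoms. One product, the sulfenic acid `CC(C)(C)[S:2][OH:4]`, has S2 two-coordinate, between the tert-butyl group and the hydroxyl group made of O4 and the former H7. The other, the thiocarbonyl compound `[S:6]=[CH:7]C1CC1`, has one hydrogen and the cyclopropyl group on C7. S2 is no longer a stereocentre in the sulfenic acid. A barrier is counted from the reactant at its lowest located minimum; the barriers told here are electronic energies, all at B3LYP-D3(BJ)/def2-SVP; no structure was relaxed in a solvent model: each such model acts on the gas-phase geometries as they are. From the gas phase to a conductor-like polarizable continuum model of acetonitrile this step's barrier goes from 18.6 kcal/mol to 19.2 kcal/mol; that makes a shift of +0.6 kcal/mol. Across the 89 steps counted in this class, a median shift of +0.9 kcal/mol is found, and a span of +0.1 kcal/mol to +1.5 kcal/mol for eight of ten; this step is one of the counted; it lies within that span. Should a further step of the class come up, to get the barrier in the conductor-like model of acetonitrile, add 0.9 kcal/mol to the one in the gas phase; the margin that goes with the estimate is 0.8 kcal/mol (so far does the span reach from its median); such a margin leaves the continuum model's own error aside; the margin of this class is larger than half of its median shift (0.8 kcal/mol against 0.9 kcal/mol): in eight of ten counted steps the barrier shifts the same way, by +0.1 kcal/mol at one end and +1.5 kcal/mol at the other. Carried out on this step, the rule gives 18.6 kcal/mol plus 0.9 kcal/mol, that is 19.5 kcal/mol; the calculation in the conductor-like model of acetonitrile gives 19.2 kcal/mol; the gap, 0.3 kcal/mol, lies inside the margin; with nothing added the gap would be 0.6 kcal/mol. Oxidised sulfur needs a larger basis than def2-SVP. On the same geometries the more reliable ωB97M-V/def2-TZVP gives this step a gas-phase barrier of 28.4 kcal/mol.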